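What could the forecaster see? The drawn structures, the list of bonds that change, the method and the medium. It saw no energy, no length, no charge. I start from the same place.

The molecules: partner A is `[H][H]`, which bears Ha and Hb, and partner B is `CC1N[C:8](C)(N)[C:3]1=O`, which bears C3 and C8. Partner B is a four-membered ring with one nitrogen in it. C3 is the carbonyl carbon of that ring. C8 sits next to it and carries a methyl group and an amino group. The product is `C[CH:8](N)NC(C)[CH:3]=O`, an open chain that ends in an aldehyde. I read the changes off the drawing. C8-C3 breaks, and the ring opens. Ha-Hb breaks. C8-Ha forms. C3-Hb forms. The reacting atoms are Ha, Hb, C3 and C8, a ring of four atoms at the transition state.

Now the forecaster's line of thought. The forecaster reasoned that an exchange of two sigma bonds through four centres should be very costly. It reasoned that the new bonds would have to form at poor angles while the old ones would be only partly broken. It expected some relief from the opening of the small ring. The forecaster thought that Hb would reach the carbonyl carbon with hydride-like character. The forecaster pictured the amino group as a support for positive character at C8, and it thought that Ha would arrive there with protic character. With that help, the barrier was expected to stay high yet below that of a plain chain. For the geometry, the forecaster pictured a balanced saddle point. The bond between the two hydrogens should be considerably stretched there, and the bond from Hb to C3 should be partly made.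

Time for the calculation. I take the geometry before anything else. The bond between the hydrogens starts out as Ha-Hb at 0.77 Å at the reactant end of the path. At the saddle point the optimised structure has Ha-Hb at 1.02 Å at the transition state. The forecast of 1.05 Å for Ha-Hb was 0.03 Å too long, which counts as a hit.

Next, the new bond at the carbonyl carbon. I find C3-Hb at 1.51 Å, and it ends as C3-Hb at 1.12 Å at the product end of the path. On this length, the blind forecast of 1.55 Å for C3-Hb at the transition state was 0.04 Å too long, which counts as a hit.

The other two bonds complete the four-membered arrangement. The ring bond begins as C8-C3 at 1.55 Å at the reactant end of the path and appears as C8-C3 at 1.99 Å at the transition state. The second new bond shows up as C8-Ha at 1.63 Å.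

How far has each bond come? I need a definition for that: by bond order is meant the Wiberg bond order in the IAO basis, by charge the IAO charge, at B3LYP-D3(BJ)/def2-SVP. With it, Ha-Hb has made 70% of its change in bond order at the transition state, and C8-C3 has made 56% of its change in bond order. For the forming bonds, C3-Hb has made 40% of its change in bond order, and C8-Ha has made 15% of its change in bond order. Over the whole set, the four forming and breaking bonds have made 45% of their change in bond order on average. That brings me to the place of the saddle point on the path. The blind forecast that the transition state would be central holds: the transition state is central.

What does reaching this geometry cost? A convention comes before any energy: energies are given in electronic energy at ωB97M-V/def2-TZVP//B3LYP-D3(BJ)/def2-SVP in the gas phase, unless something else is named, and a barrier is counted from the separated molecules. I split the climb into its parts: the 16.7 kcal/mol of electronic energy to distort partner A, the 31.0 kcal/mol of electronic energy to distort partner B and the electronic interaction energy of 10.2 kcal/mol between them add up to the barrier of 57.9 kcal/mol in electronic energy above the separated molecules at B3LYP-D3(BJ)/def2-SVP in the gas phase. Between the two partners, the electronic distortion energy of partner B at B3LYP-D3(BJ)/def2-SVP in the gas phase, 31.0 kcal/mol, is larger than that of partner A, 16.7 kcal/mol.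

Now the height itself with the larger basis. One functional yields a barrier in electronic energy above the separated molecules at M06-2X/def2-TZVP//B3LYP-D3(BJ)/def2-SVP in the gas phase that comes to 63.9 kcal/mol. The reference functional arrives at a barrier in electronic energy above the separated molecules at ωB97M-V/def2-TZVP//B3LYP-D3(BJ)/def2-SVP in the gas phase that comes to 64.1 kcal/mol. Against that number, the blind forecast of 72.0 kcal/mol for the barrier in electronic energy above the separated molecules at ωB97M-V/def2-TZVP//B3LYP-D3(BJ)/def2-SVP in the gas phase was 7.9 kcal/mol too high.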